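Which groups sit on or next to the reacting atoms of this reaction? The labelled reaction is `C[C:5]#[N+:6][CH2-:4].C/[N:2]=[CH:7]/CC(F)(F)F>>C[C:5]1=[N:6][CH2:4][N:2](C)[C@@H:7]1CC(F)(F)F`.

The step drawn here, read from left to right, is a 1,3-dipolar cycloaddition of a nitrile ylide to an imine.

What does the nitrile ylide bring? Its chain runs from C4 through N6 to C5. C4 is a methylene end with a formal negative charge, N6 carries a formal positive charge, and C5 bears a methyl group.

What does the imine bring? Its nitrogen, N2, bears a methyl group. Its carbon, C7, bears one hydrogen and a methylene group, and that methylene group carries a trifluoromethyl group.

Which bonds change? Two bonds form: the new bond C5-C7 joins the two carbons, and the new bond C4-N2 joins the methylene end to the imine nitrogen. C7-N2 drops to a single bond, and C5-N6 drops from a triple to a double bond.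

What does the product look like? It is an uncharged five-membered ring with one carbon-nitrogen double bond, drawn at C5. C7 is a stereocentre, drawn with one configuration.

Barriers are told in electronic energy, at B3LYP-D3(BJ)/def2-SVP; every structure stays as optimised in the gas phase; a solvent model changes the energy alone; each barrier stands above the separated molecules.

In the gas phase this step's barrier is 2.8 kcal/mol; in a conductor-like polarizable continuum model of toluene it is 3.2 kcal/mol; that makes a shift of +0.4 kcal/mol.

Taking the 31 counted steps of the class together, the barrier shifts by a median of +0.9 kcal/mol, in eight of ten steps by +0.4 kcal/mol to +1.6 kcal/mol; this step is one of the counted; it lies at the lower edge of that span.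

Turning to a further step of this class, the barrier in the gas phase plus 0.9 kcal/mol serves as the estimate of the one in the conductor-like model of toluene, in most cases within 0.7 kcal/mol, the span's greatest distance from the median; the margin speaks of the shift alone and leaves open whether the continuum model is right; with 0.7 kcal/mol of margin on 0.9 kcal/mol, eight cases of ten share the sign of the shift, while its size runs from +0.4 kcal/mol to +1.6 kcal/mol: which way is settled, how far is not.

This step's barrier by the rule is 2.8 kcal/mol plus 0.9 kcal/mol, which is 3.7 kcal/mol, and the calculation in the conductor-like model of toluene has 3.2 kcal/mol, a distance of 0.5 kcal/mol, inside the margin; with nothing added the gap would be 0.4 kcal/mol: on this step the rule does worse than leaving the barrier as it is.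

How often such an estimate holds was counted on some computed cases of the class; for further cases it may hold less often.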